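In `C[c:8]1[n:3][n:2][n:1](-c2cccc(-c3ccc(Cl)cc3)c2)[n:4]1>>C[C:8]#[N+:4][N-:1]c1cccc(-c2ccc(Cl)cc2)c1.[N:3]#[N:2]`, a methyl group sits on C8 and a substituted phenyl ring on N1. The step drawn here, read from left to right, is a loss of dinitrogen from a 2-substituted tetrazole to a nitrile imine.

The reactant is one neutral molecule built around a five-membered ring of one carbon and four nitrogen atoms, joined in the order C8, N3, N2, N1, N4 and closed by the bond from N4 to C8. Outside the ring, C8 bears the methyl carbon and N1 bears a carbon of the phenyl ring. That phenyl ring carries, meta to N1, a second phenyl ring, which has a chlorine atom para to the link between the two rings. N2, N3 and N4 carry no substituent.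

The product side consists of two separate molecules. One is dinitrogen, made up of N2 and N3 alone, with N2-N3 drawn as a triple bond. The other is an open chain that runs from the methyl carbon through C8 and N4 to N1, with the biaryl group on N1. In this chain, C8-N4 is drawn as a triple bond, N4 has a formal positive charge, and N1 has a formal negative charge. The two bonds that break are C8-N3 and N1-N2. No bond on the product side joins a pair of atoms that were unconnected in the reactant.

Only the level of the energy changes: the geometries are those of B3LYP-D3(BJ)/def2-SVP; each reaction energy is taken between the separate, relaxed molecules of the two sides; the energies are electronic, in the gas phase. From B3LYP-D3(BJ)/def2-SVP to B3LYP-D3(BJ)/def2-TZVP this step's reaction energy goes from 21.4 kcal/mol to 14.9 kcal/mol: the reaction energy shifts by -6.5 kcal/mol. For this class (274 counted steps), the shift has its median at -7.1 kcal/mol; -7.6 kcal/mol to -6.4 kcal/mol holds eight of ten; this step is among those counted and lies inside that span. With a further step of this class in hand, take 7.1 kcal/mol off the value at B3LYP-D3(BJ)/def2-SVP, and the result estimates its reaction energy at B3LYP-D3(BJ)/def2-TZVP; the margin is 0.7 kcal/mol, as far as that span reaches from the median; that margin is on the change of level alone. For this step the rule yields 21.4 kcal/mol less 7.1 kcal/mol, that is 14.3 kcal/mol, where B3LYP-D3(BJ)/def2-TZVP gives 14.9 kcal/mol, a gap of 0.6 kcal/mol, inside the margin.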